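Fluoro member: `C[C:2]1=[C:7](F)[CH2:6][O:8][S@:5](=O)[CH2:3]1>>C[C:2]([C:7](F)=[CH2:6])=[CH2:3].O=[S:5]=[O:8]`

Methoxycarbonyl member: `COC(=O)[C:7]1=[C:2](C)[CH2:3][S@:5](=O)[O:8][CH2:6]1>>COC(=O)[C:7]([C:2](C)=[CH2:3])=[CH2:6].O=[S:5]=[O:8]`

The two reactions drawn here belong to one class: read from left to right, each is a retro-hetero-Diels-Alder loss of sulfur dioxide from a sultine to a diene.

Same in both: a six-membered ring that runs C2, C3, S5, O8, C6, C7 and back to C2, with a double bond between C2 and C7 and a methyl group on C2. C3 and C6 are the ring's two methylene carbons. S5 carries one further oxygen outside the ring, and that oxygen stays on S5. Two bonds break, C3-S5 and C6-O8, and no bond forms between atoms that started apart. C3-C2 rises to a double bond. C7-C6 rises to a double bond as well. O8-S5 rises to a double bond, and C2-C7 drops to a single bond. One group differs, and it sits on C7: a fluorine atom in the fluoro member, a methoxycarbonyl group in the methoxycarbonyl member. C7 keeps its three neighbours, and no bond to it breaks. It stands directly next to C6, the carbon that gives up O8. The ring comes apart into sulfur dioxide, made of S5, O8 and the outer oxygen, and an open-chain diene with methylene ends at C3 and C6, the methyl group still on C2 and the varied group still on C7.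

A gap is called only where it is larger than 1.0 kcal/mol; either member's barrier starts from the reactant at its lowest located minimum; the geometries come from B3LYP-D3(BJ)/def2-SVP for both kinds of energy, the harmonic frequencies from the same level; the barriers are given at B3LYP-D3(BJ)/def2-SVP, in the gas phase, all of them; a zero-point-corrected energy holds the electronic energy and the zero-point energy of the harmonic vibrations. The members are compared by their exo transition states, and the endo ones are left out.

The fluoro member's barrier stands at 22.2 kcal/mol and the methoxycarbonyl member's at 18.9 kcal/mol in electronic energy; the gap is 3.3 kcal/mol, and the lower barrier is the methoxycarbonyl member's.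

In the zero-point-corrected energy one finds a barrier of 20.0 kcal/mol for the fluoro member and of 17.3 kcal/mol for the methoxycarbonyl member: the two lie 2.7 kcal/mol apart, and the methoxycarbonyl member has the lower barrier.

The fluoro member's barrier moves by -2.2 kcal/mol from electronic energy to the zero-point-corrected energy, the methoxycarbonyl member's by -1.6 kcal/mol; the methoxycarbonyl member's barrier less the fluoro member's makes a gap of -3.3 kcal/mol before the change and of -2.7 kcal/mol after, a move of 0.6 kcal/mol.

Among 306 counted pairs that 266 reactions of the class form, 1.7 kcal/mol is the median size of a barrier's move and 0.1 kcal/mol that of a gap's; eight of ten gaps move by 0.2 kcal/mol or less; of the 158 pairs whose gap is called in electronic energy, the order in the zero-point-corrected energy is the same in 156, the reverse in none and too close to call in 2; the class's count takes in this pair too.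

Where a further pair of the class comes in, carry the gap over from electronic energy to the zero-point-corrected energy unchanged and allow 0.2 kcal/mol, which covers eight cases of ten; a barrier by itself moves by 1.7 kcal/mol in the median, at least twice as far as a gap (0.1 kcal/mol); the 0.2 kcal/mol comes from the spread of the gaps' moves and says nothing of the error of the harmonic treatment.

This pair's own move of the gap, 0.6 kcal/mol, lies beyond the 0.2 kcal/mol that covers eight cases of ten; the pair's order holds: the methoxycarbonyl member has the lower barrier in electronic energy and in the zero-point-corrected energy.

How often such an estimate holds was counted on some computed cases of the class; for further cases it may hold less often.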